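Shown `c1(ccc(cc1)-c1[c:4](c(nc2n1nc(c2)-c1ccccc1)C)[CH:8]O)C.[CH:1](=[CH2:5])C#N>>c1(-c2ccc(cc2)C)n2nc(cc2nc(C)[c:4]1[C@@H:8]([CH2:5][CH:1]C#N)O)-c1ccccc1`, the forecaster thought that the radical carbon C8 would attack the unsubstituted end C5 of the acrylonitrile. What happens here is an addition of a carbon radical to an alkene that bears an acceptor group. What can be read off the drawing before any reasoning begins? C8 carries a hydroxyl group and is bonded to C4 of the fused ring system. C5 and C1 are the two alkene carbons, and C1 bears the cyano group. The new bond C8-C5 forms, and C5-C1 falls to a single bond. The height of the step is another matter.

What might make the step easy? The forecaster reasoned that the hydroxyl lone pair would make the radical nucleophilic. It thought that the cyano group would lower the acceptor orbital of the alkene. The transition state should therefore gain some charge-transfer stabilisation. What might make the step hard? The forecaster argued that the radical would be strongly delocalised into the ring, and that forming the new bond would cost this stabilisation. The electron-poor heteroarene was thought to dampen the nucleophilicity somewhat. The forecaster assumed that attraction between the bound partners would be lost at the transition state, and that this would add to the barrier. The forecaster judged these effects against each other and set a figure for the barrier.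

And what of the geometry? The forecaster reasoned that the spin would move to C1 and that the cyano group would stabilise it there. That stabilised radical should make the transition state early to intermediate, with the forming bond stretched. A figure for C8-C5 was expected from that picture.

What has to be known next is where the figures come from. The source of both geometries and energies is the neural network potential OrbMol v2. The zero is the complex of the two partners, with gas-phase electronic energy.

How high is the step? The calculation finds a barrier of 10.9 kcal/mol. The blind forecast of 10.0 kcal/mol for the barrier lies 0.9 kcal/mol under the calculated value. Only one starting arrangement and conformer of the partners was followed.

And how do the two sides of the step compare in energy? Next comes a reaction energy of -10.7 kcal/mol, between the path's two minima.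

Which lengths describe the step? For C5-C1, the optimised structures show C5-C1 at 1.33 Å in the path's first minimum, a C5-C1 distance of 1.37 Å at the saddle point and a C5-C1 distance of 1.49 Å in the path's last minimum. The bond that joins the radical carbon to the ring has to be checked as well. For C4-C8, the same three structures show a C4-C8 distance of 1.40 Å at the reactant end of the path, a C4-C8 distance of 1.44 Å at the saddle and a C4-C8 distance of 1.52 Å at the product end of the path.

That leaves the new bond. The product has C8-C5 measuring 1.55 Å at the path's product end, and the saddle point has C8-C5 at 2.18 Å at the transition state. The guess of 2.25 Å for C8-C5 is 0.07 Å longer than the calculated value. The potential was fitted to ωB97M-V with def2-TZVPD.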